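On seeing `O=C(C[C@]1([OH:6])C(=O)Nc2ccc(O)cc21)c1ccc([N+](=O)[O-])cc1.CN(C)c1cc[n+:8]([C:4](C)=O)cc1.CC(C)C(=O)[O-:1]>>C[C:4](=O)[O:6][C@@]1(CC(=O)c2ccc([N+](=O)[O-])cc2)C(=O)Nc2ccc(O)cc21.CC(C)C(=O)[OH:1].CN(C)c1cc[n:8]cc1`, the forecaster thought that the tertiary alcohol of the substrate would attack an activated acetyl group, and that the isobutyrate would act as a base on the hydroxyl proton H6. In kind, the step is an acyl transfer from an acyl pyridinium ion to an alcohol, with a carboxylate taking the proton. The forecaster was given the drawings, the changing bonds, the method and the questions, but no number.

What must be known? Three things: how high the barrier is, and how long O6-C4 and C4-N8 are at the saddle point.

The forecaster reasoned that the reactants would sit as a tightly bound ion pair. It argued that part of that binding would have to be given up, which should raise the barrier. It expected the tertiary carbon bearing O6 to add a further cost on approach to C4. The forecaster thought that the lactam carbonyl and the aroylmethyl group would make the hydroxyl group more acidic, and that the acyl pyridinium ion would be highly electrophilic. It reasoned from these costs and gains to a figure for the barrier. The forecaster expected C4-N8 to be noticeably stretched, because the positive ring should be a weak donor and its bond should lengthen easily. It expected the forming bond O6-C4 to be somewhat long, because the tertiary carbon should hinder the approach.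

A sceptic asks what any figure here stands on. Energies are gas-phase electronic energy, measured from the reactant-side minimum; in that minimum the molecules form a single complex. OrbMol v2 (a neural network potential) provided both geometries and energies. The potential stands in for ωB97M-V with def2-TZVPD. A small network taught on like steps at the potential's target DFT level adjusted the electronic energies and left the geometries unchanged.

How high, then, is the barrier? The calculation shows a barrier of 12.0 kcal/mol. The blind forecast of 12.0 kcal/mol for the barrier proved right to the printed digit. And how much does the step give back? Next comes a reaction energy of -7.2 kcal/mol between the minima at either end, where the products remain together as one complex. One conformer and arrangement of the partners was followed, and a lower one may exist.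

What of the bonds themselves? GFN2-xTB provided the Wiberg bond orders. Take the proton H6, bonded to O6 in the substrate and to O1 in the acid. The computed structure has O6-H6 with a bond order of 0.17 in the transition state beside H6-O1 with a bond order of 0.67. On the side of O6 there is an O6-H6 distance of 1.01 Å at the path's reactant end and an O6-H6 distance of 1.46 Å at the saddle. On the side of O1 there is an H6-O1 distance of 1.05 Å in the transition state and an H6-O1 distance of 1.03 Å at the path's product end.

Now the new carbon-oxygen bond: how far has O6 come toward C4? The calculation assigns O6-C4 with a bond order of 0.33 in the transition state. Its distances are an O6-C4 distance of 1.36 Å at the path's end and an O6-C4 distance of 1.96 Å at the saddle point. The forecast of 1.80 Å for O6-C4 came out 0.16 Å too short.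

What remains of the bond to the ring nitrogen? The computed structure carries C4-N8 with a bond order of 0.83. Beside that stand a C4-N8 distance of 1.45 Å at the path's reactant end and a C4-N8 distance of 1.52 Å in the transition structure. The forecast of 1.75 Å for C4-N8 lay 0.23 Å too long. Electronic energies contain no zero-point energy, while a hydrogen moves in this step. Not drawn is a hydrogen bond at the end, from the former H6 to N8. The path ends with the pyridine off the carbon, and a shallow adduct in between cannot be ruled out at the reference level.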